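Notes to self on a matched pair. Start with the drawn structures. The dipole in the phenyl member is `C/[N+:6]([CH2-:8])=[CH:2]\c1ccccc1`, in the cyano member `C/[N+:6]([CH2-:8])=[CH:2]\C#N`. Both meet the same alkyne, `FC(F)(F)[C:9]#[CH:7]`. In each dipole N6 carries a methyl group and sits between C2 and the methylene end C8. The group that varies sits directly on C2, an atom that gets a new bond. C8 carries only hydrogens. On the alkyne, C9 bears the trifluoromethyl group and C7 bears a hydrogen. C2-C7 forms and C8-C9 forms, so a five-membered ring closes, as in `CN1CC(C(F)(F)F)=C[C@H]1c1ccccc1`.

What would one say from the structures alone? The forecaster reasoned that the trifluoromethyl group leaves the alkyne short of electrons, so that the filled orbital of the dipole should do the main work. The forecaster argued that a cyano group would pull density off the dipole and would weaken that interaction. It reasoned too that the cyano group would stabilise the free dipole, and that part of this would be lost as C2 pyramidalises. Phenyl was thought to withdraw less, and the forecaster expected its size to matter little at the hydrogen-bearing alkyne carbon. The forecaster expected the phenyl member to have the lower barrier, by a moderate gap.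

Convention for everything below: barriers are counted from the separated molecules; unless something else is named they are given in electronic energy, in the gas phase, at ωB97M-V/def2-TZVP//B3LYP-D3(BJ)/def2-SVP. On which member comes out where, the blind forecast that the phenyl member would have the lower barrier holds: the barrier in electronic energy above the separated molecules at ωB97M-V/def2-TZVP//B3LYP-D3(BJ)/def2-SVP in the gas phase for the cyano member, -3.3 kcal/mol, is higher than that for the phenyl member, -7.3 kcal/mol. Going from one member to the other, the barrier in electronic energy above the separated molecules at ωB97M-V/def2-TZVP//B3LYP-D3(BJ)/def2-SVP in the gas phase of the cyano member lies 4.0 kcal/mol above that of the phenyl member. As for the size of the gap, the blind forecast of 3.0 kcal/mol for the gap by which the phenyl member would lie below the other, both barriers taken in electronic energy above the separated molecules at ωB97M-V/def2-TZVP//B3LYP-D3(BJ)/def2-SVP in the gas phase, came out 1.0 kcal/mol too small, which counts as a hit.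

Now the two transition states. Definitions once: charges are IAO charges and bond orders are Wiberg bond orders in the IAO basis, at B3LYP-D3(BJ)/def2-SVP. In terms of position along the path, the transition state is early in both members. For the forming bonds, the mean share of their change in bond order that the two forming bonds have made at the transition state of the cyano member, 18%, is larger than that at the transition state of the phenyl member, 8%. Within each member I checked one new bond against the other: at the transition state of the phenyl member, C8-C9 and C2-C7 are about equally far along, and at the transition state of the cyano member, C2-C7 and C8-C9 are about equally far along. On the alkyne side, the two members are about the same in the charge on C7, the charge on C9 and the synchronicity, all at the transition state.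

The dipole carbons are where the members part. At the carbon that bears the varied group, the charge on C2 at the transition state of the phenyl member, -0.15 e, is more positive than that at the transition state of the cyano member, -0.20 e. At the methylene end, the charge on C8 at the transition state of the phenyl member, -0.30 e, is more negative than that at the transition state of the cyano member, -0.24 e. Where the step ends: the reaction energy in electronic energy between the separate, relaxed molecules of the two sides at ωB97M-V/def2-TZVP//B3LYP-D3(BJ)/def2-SVP in the gas phase for the phenyl member, -97.1 kcal/mol, is lower than that for the cyano member, -83.9 kcal/mol. With the geometry's own method, the barrier in electronic energy above the separated molecules at B3LYP-D3(BJ)/def2-SVP in the gas phase for the cyano member, -5.8 kcal/mol, is higher than that for the phenyl member, -9.1 kcal/mol.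

Which charge goes along with the barrier in this pair?

In this pair the lower barrier in electronic energy above the separated molecules at ωB97M-V/def2-TZVP//B3LYP-D3(BJ)/def2-SVP in the gas phase goes with the more negative charge on C8 at the transition state.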